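`C[B:5](C)[C@H:4]1[CH:8]=[CH:2][CH:7]=[C:6]1Br>>C[B:5](C)[C@@H:8]1[CH:4]=[C:6](Br)[CH:7]=[CH:2]1`

`C[B:5](C)[C@@H:4]1[CH:8]=[CH:2][CH:7]=[C:6]1c1cccc(F)c1>>C[B:5](C)[C@H:8]1[CH:4]=[C:6](c2cccc(F)c2)[CH:7]=[CH:2]1`

The two reactions shown share their class: either one, taken from left to right as drawn, is a [1,5]-sigmatropic shift of a boryl group around a cyclopentadiene ring.

One group separates the two reactions: the substituent on C6 is a bromine atom in the bromo member and a 3-fluorophenyl ring, bound through one of its ring carbons, in the 3-fluorophenyl member. On the left-hand side of each reaction stands a five-membered carbon ring with a single saturated ring carbon, and that carbon bears a dimethylboryl group. In both members this saturated carbon is C4, with boron B5 attached to it, and the ring continues from C4 through C8, C2 and C7 to C6, which closes back onto C4. On the right-hand side the saturated ring carbon is C8, and B5 is attached there. The bond B5-C8 forms, and the bond B5-C4 breaks. In the ring, C4-C6 rises to a double bond and C2-C7 rises to a double bond, while C8-C2 drops to a single bond and C7-C6 drops to a single bond. On the left-hand side the changed group stands next to C4, the carbon bearing boron, and two bonds from C8. On the right-hand side it stands next to C4, which no longer bears boron, and two bonds from C8, the carbon now bearing boron. On neither side does C6 have a bond to boron; it is one end of C4-C6 and of C7-C6.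

At neither level is a structure relaxed again: reactants and products stand as optimised at B3LYP-D3(BJ)/def2-SVP; which member has the lower, that is the more negative, reaction energy is said only for differences above 1.0 kcal/mol; one definition serves both members: right-hand side less left-hand side, taken between the reactant and the product, each at its lowest located minimum; neither the kind of energy nor the medium changes: each number is an electronic reaction energy in the gas phase.

At B3LYP/def2-SVP the bromo member shows a reaction energy of 0.5 kcal/mol, the 3-fluorophenyl member one of 1.2 kcal/mol; neither is named as the lower, since 0.7 kcal/mol is too close to call.

Taken at B3LYP-D3(BJ)/def2-SVP, the reaction energy is 1.3 kcal/mol in the bromo member's case and 2.6 kcal/mol in the 3-fluorophenyl member's; the difference comes to 1.3 kcal/mol, and the lower value belongs to the bromo member.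

Subtracting the bromo member's reaction energy from the 3-fluorophenyl member's gives the energy of a formal exchange: the 3-fluorophenyl member's reaction forwards, the bromo member's backwards.

On going from B3LYP/def2-SVP to B3LYP-D3(BJ)/def2-SVP the reaction energy of the bromo member shifts by +0.8 kcal/mol, the one of the 3-fluorophenyl member by +1.4 kcal/mol: the difference goes from +0.7 kcal/mol to +1.3 kcal/mol, a change of 0.6 kcal/mol.

Within the class (71 counted pairs from 53 reactions), signs aside, the median is 1.2 kcal/mol for a reaction energy's shift and 0.5 kcal/mol for a difference's change, and 0.9 kcal/mol bounds the change in eight pairs out of ten; ranking is possible at B3LYP/def2-SVP for 41 pairs: at B3LYP-D3(BJ)/def2-SVP the ranking comes out the same in 36, opposite in none, too close to call in 5; this pair is one of the pairs counted for the class.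

On a further pair from this class, estimate the difference at B3LYP-D3(BJ)/def2-SVP by the one at B3LYP/def2-SVP; eight times out of ten the two lie within 0.9 kcal/mol; the lower member stays the lower in 36 of 41 pairs that can be ranked; for a single reaction energy the median shift is 1.2 kcal/mol: at least twice a difference's 0.5 kcal/mol; agreement between the two settings is counted; the accuracy of either level is a separate matter.

Held against that rule, this pair's difference changes by 0.6 kcal/mol, within the rule's 0.9 kcal/mol; at B3LYP/def2-SVP no lower member can be named, while at B3LYP-D3(BJ)/def2-SVP the bromo member lies lower.

How often such an estimate holds was counted on some computed cases of the class; for further cases it may hold less often.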